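Read from the drawn structures, the reactant `C/[CH:7]=[C:3](/C)N[N:5](C)[CH:8]=O` is an open chain. C7 carries a methyl group and a hydrogen and is joined by a double bond to C3. C3 bears a methyl group of its own and an amine nitrogen with one hydrogen. That nitrogen is bonded to N5, and N5 holds a methyl group and the formyl carbon C8, which carries the carbonyl oxygen.

In the product `C[C@H:7]([CH:8]=O)[C@@:3]1(C)N[N:5]1C` the formyl group stands on C7, while C3, the amine nitrogen and N5 make up a ring of three atoms as drawn. The bookkeeping of the step is then plain. N5-C8 breaks. C8-C7 forms. N5-C3 forms, and this closes the small ring. C3-C7 drops to a single bond. At the saddle point the reacting atoms C7, C3, N5 and C8 form a ring of four atoms.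

The saddle point and the minima on both sides of it were optimised at B3LYP-D3(BJ)/def2-SVP, and each other level enters as a single point on those structures. As for the convention, the level is B3LYP-D3(BJ)/def2-SVP in the gas phase and the energies are given in electronic energy, unless something else is named; a barrier is counted from the minimum at the reactant end of the path.

Two questions are open. What does the change of level do to the height of this one saddle point? And how high is the barrier itself at each level?

The shifts come before the heights, beginning with the level whose name stands closest to that of the geometries: set against B3LYP-D3(BJ)/def2-SVP, B3LYP/def2-SVP//B3LYP-D3(BJ)/def2-SVP moves the barrier, counted from the minimum at the reactant end of the path, by 0.5 kcal/mol, which counts as about the same, both in electronic energy in the gas phase. For the remaining level, set against B3LYP-D3(BJ)/def2-SVP, M06-2X/def2-TZVP//B3LYP-D3(BJ)/def2-SVP lowers the barrier, counted from the minimum at the reactant end of the path, by 1.5 kcal/mol, both in electronic energy in the gas phase.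

Now the heights for the transfer of the formyl group, in the same order of levels: the barrier in electronic energy above the minimum at the reactant end of the path in the gas phase, always with the saddle point and the minima on both sides as optimised at B3LYP-D3(BJ)/def2-SVP, comes to 68.8 kcal/mol at B3LYP-D3(BJ)/def2-SVP, 69.3 kcal/mol at B3LYP/def2-SVP and 67.3 kcal/mol at M06-2X/def2-TZVP.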